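How far apart do two kinds of calculation put the barrier of this hydrogen shift, and what do I allow for on a next step of its class?

Start with what sits on the reacting atoms in the drawing: `C[C:8]([CH3:6])=[CH:4][C-:3](C)[N+:9]#[C:2]c1cc(F)cc(F)c1>>C[C:8](=[CH2:6])/[CH:4]=[C:3](C)\[N:9]=[CH:2]\c1cc(F)cc(F)c1`. C6 is a methyl carbon that carries H6 and stands on C8, and C8 also bears a second methyl group. C2, the other reacting carbon, bears a phenyl ring with two fluorine atoms and is triple-bonded to N9. The step drawn here, read from left to right, is a [1,6] shift of hydrogen from a methyl group, cis to the dipole on the far carbon of the vinyl group, to the nitrile carbon of a C-vinyl nitrile ylide, giving a 2-azatriene.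

Now take the rest of the chain in the reactant. N9 carries a formal plus charge and C3 a formal minus charge. C3 bears a methyl group of its own and is joined to C4, a carbon with one hydrogen that is double-bonded to C8.

In the step, H6 passes from C6 to C2: H6-C6 breaks and H6-C2 forms. C6-C8 rises to a double bond, which makes C6 a methylene end. C4-C3 rises to a double bond, and C8-C4 drops to a single bond. The triple bond at N9 is drawn as a double bond in the product, and C2 now bears the former H6 beside its fluorinated phenyl ring. The product carries no formal charges.

Geometries from B3LYP-D3(BJ)/def2-SVP; on them electronic energies in the gas phase, barriers from the reactant at its lowest located minimum. The barrier of this step: 15.0 kcal/mol at M06-2X/def2-TZVP; 14.4 kcal/mol at ωB97M-V/def2-TZVP; the move, -0.6 kcal/mol. In its class the 166 steps computed alike have a median move of -1.0 kcal/mol; eight of ten of those steps lie between -1.5 kcal/mol and -0.7 kcal/mol: this step lies over the upper end of that span. On a next step computed alike the M06-2X/def2-TZVP barrier and the class's median together estimate the barrier that ωB97M-V/def2-TZVP would give, allowance 0.5 kcal/mol: eight of ten or more of the counted steps lay inside. The bare distance between this step's two barriers is 0.6 kcal/mol; the median puts the sum at 14.0 kcal/mol, a distance of 0.4 kcal/mol: within the allowance; that allowance is the span's longer side from the median: a step can lie beyond the end nearer the median and within the allowance. This step is itself among the 166 steps counted.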